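`[H]/N=[CH:5]\[CH:4]=O.C/[CH:3]=[CH:8]\N`

Which atoms take part in this step, and how high is its barrier?

The ring in which the bonds change holds four atoms at the saddle point, C3, C4, C5 and C8, and the reaction as drawn is `[H]/N=[CH:5]\[CH:4]=O.C/[CH:3]=[CH:8]\N>>[H]/N=[CH:5]\[CH:3](C)[CH:8](N)[CH:4]=O`. What changes in this step is this: two carbon-carbon bonds form, a carbon-carbon bond breaks and a carbon-carbon double bond becomes a single bond; the class of this step holds steps that start from two molecules, taken from a public data set and computed anew, that share one pattern of such changes with it. Of a structure only the changing bonds, and which of them have an atom in common, decide on membership; 10 non-hydrogen atoms is the largest member's size.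

Let us take the molecules one at a time. One of them, `[H]/N=[CH:5]\[CH:4]=O`, is a chain of two carbons: C5 bears an imine group with a hydrogen on its nitrogen, C4 bears the aldehyde oxygen, and each of the two carbons carries one hydrogen. The other, `C/[CH:3]=[CH:8]\N`, is an alkene: C3 bears a methyl group and one hydrogen, C8 bears an amino group and one hydrogen, and as drawn the methyl and amino groups stand on the same side of the double bond.

Now the changes. C4-C5 breaks. C8-C4 forms, joining the aldehyde carbon to the carbon with the amino group. C3-C5 forms, joining the imine carbon to the carbon with the methyl group. C8-C3 drops to a single bond. What is new in the product, `[H]/N=[CH:5]\[CH:3](C)[CH:8](N)[CH:4]=O`, is an open chain of four carbons with the two alkene carbons at its middle: C3 now bears the imine carbon and C8 now bears the aldehyde carbon.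

Both barriers count from the separated molecules, at B3LYP-D3(BJ)/def2-SVP in the gas phase, with geometries and harmonic frequencies of that level; in this class two molecules meet at the saddle point. Vibrations keep half a quantum each even at absolute zero: the zero-point energy; its change on the way to the saddle point goes into the barrier. For this step the calculation gives 59.4 kcal/mol in electronic energy and 59.9 kcal/mol with zero-point energy: its correction is +0.5 kcal/mol. 186 steps counted for the class: a median correction of +0.9 kcal/mol, four in five between +0.1 kcal/mol and +1.5 kcal/mol; this step's correction lies inside that range. The rule to carry over: electronic barrier plus 0.9 kcal/mol gives the barrier with zero-point energy, within 0.8 kcal/mol for at least four in five counted steps. For this step the sum is 60.3 kcal/mol, the computed barrier 59.9 kcal/mol: a gap of 0.4 kcal/mol, inside the margin.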